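In `FC(F)(F)/[CH:1]=[CH:9]/[CH+]/[CH:8]=[CH:5]/C(F)(F)F>>FC(F)(F)[C@@H:1]1[CH+:9]C=[CH:8][C@H:5]1C(F)(F)F`, which bonds between the labelled carbons C1, C9, C8 and C5 have to be made and which have to be broken? As drawn, from left to right, this step is a 4 pi electrocyclic ring closure of a pentadienyl cation. One new sigma bond is needed, C1-C5, and it joins the two ends of the chain. No sigma bond breaks: C1-C9 drops to a single bond and C8-C5 drops to a single bond, and each pair of carbons stays joined. The reactant is an open chain of five carbons in the order C1, C9, an unlabelled central carbon, C8, C5. Every carbon of that chain bears one hydrogen. C1 and C5, the chain ends, each carry a trifluoromethyl group with its three fluorine atoms. The chain has its double bonds at C1-C9 and C8-C5, and the formal positive charge stands on the central carbon, which is joined to C9 and to C8 by single bonds. Each double bond is drawn trans, with the trifluoromethyl group on one side and the central carbon on the other. Read from either end, the chain has the same sequence of atoms, so C1 and C5 are constitutionally equivalent, as are C9 and C8. The product is a five-membered carbocycle, closed by C1-C5 and made up of C1, C9, the former central carbon, C8 and C5. C1 and C5 are now saturated ring carbons, each bearing its hydrogen and its trifluoromethyl group, and each is drawn with a defined configuration. In the labelled drawing the formal positive charge stands on C9, and the ring double bond runs from the former central carbon to C8. Both barriers are electronic energies in the gas phase, counted from the reactant at its lowest located minimum, on geometries from B3LYP-D3(BJ)/def2-SVP. This step's barrier reads 15.3 kcal/mol at B3LYP/def2-SVP and 12.2 kcal/mol at B3LYP-D3(BJ)/def2-SVP, a move by -3.1 kcal/mol. Eight of ten of the 188 steps of its class computed alike show a move between -2.4 kcal/mol and -0.2 kcal/mol, with a median of -1.3 kcal/mol: this step lies under the lower end of that span. What to allow for on a next step of this class computed alike: 1.1 kcal/mol around the barrier at B3LYP/def2-SVP with the class's median added, as in eight of ten or more of these steps. This step's own sum, 14.0 kcal/mol, misses its barrier at B3LYP-D3(BJ)/def2-SVP by 1.8 kcal/mol: more than the allowance; without the median added the miss is 3.1 kcal/mol; this step is one of the 188 steps counted.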